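Nothing here is taken on trust, so start with what the drawing itself shows: `CC[C:1]#[N+:8][CH2-:7].C[C:9](C)=[CH:2][N+](=O)[O-]>>CC[C:1]1=[N:8][CH2:7][C@@H:2]([N+](=O)[O-])[C:9]1(C)C`. On the left, C1 carries an ethyl group and is triply bonded to N8, which bears the formal positive charge. N8 is joined in turn to C7, a methylene end with the formal negative charge. The other partner has a double bond between C9 and C2. C9 carries two methyl groups and no hydrogen; C2 carries one hydrogen and the nitro group. On the right stands a five-membered ring made of C1, N8, C7, C2 and C9. The ethyl group is still on C1, the two methyl groups are still on C9, and the nitro group is still on C2, which is drawn as a stereocentre.

As drawn, from left to right, this step is a 1,3-dipolar cycloaddition of a nitrile ylide to an alkene.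

Two new bonds are drawn: C1-C9 forms and C7-C2 forms. C9-C2 drops to a single bond, and C1-N8 drops from a triple to a double bond. The carbon with the two methyl groups is thus tied to the carbon with the ethyl group, and the carbon with the nitro group is tied to the methylene end. The drawing stops there. Energies and distances have to come from the calculation. What follows is electronic energy at B3LYP-D3(BJ)/def2-SVP in the gas phase, with each barrier counted from the complex of the two partners, wherever nothing else is named. The charges are IAO charges and the bond orders are of Wiberg's kind, in the IAO basis.

Look at the atoms of the two new bonds. Where do C1 and C9 stand, and C7 and C2? 24% of the way along the stretch of the path in which the bonds change, the electronic energy at B3LYP-D3(BJ)/def2-SVP in the gas phase lies 4.1 kcal/mol above the complex of the two partners; C1-C9 measures 2.45 Å (bond order 0.16), C7-C2 measures 2.91 Å (0.07).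

At what energy do C1-C9 and C7-C2 pass the transition state? The climb comes out as a barrier of 4.7 kcal/mol above the complex of the two partners, in electronic energy at B3LYP-D3(BJ)/def2-SVP in the gas phase. Beside it stands a barrier of 6.6 kcal/mol above the complex of the two partners, in electronic energy at ωB97M-V/def2-TZVP//B3LYP-D3(BJ)/def2-SVP in the gas phase.

Where does the transition state lie on the way to C1-C9 and C7-C2? The transition state lies at 37% of the stretch of the path in which the bonds change. Is that early or late for these two bonds? Early or late is judged here by the bond orders: on average the two forming bonds have come 20% of their way at the transition state (early under 40%, late over 60%), which makes it early; the place on the way, in per cent of the stretch, is a second measure. And which of C1-C9 and C7-C2 has come further at that saddle point? At the transition state, C7-C2 is less advanced than C1-C9.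

Look again at C1-C9 and C7-C2, beyond the transition state. 49% of the way along the stretch of the path in which the bonds change, the electronic energy at B3LYP-D3(BJ)/def2-SVP in the gas phase lies 3.4 kcal/mol above the complex of the two partners; C1-C9 measures 2.11 Å (bond order 0.44), C7-C2 measures 2.60 Å (0.23). From the point at 49% of that stretch the energy has 66.6 kcal/mol yet to fall to the minimum at the product end of the path. The calculation finds a reaction energy of -63.2 kcal/mol between the minima at the two ends of the path, in electronic energy at B3LYP-D3(BJ)/def2-SVP in the gas phase.

Do C1-C9 and C7-C2 change together or one after the other? Along the path C7-C2 lags behind C1-C9. The path runs in one stage. And where does each of the two reach the middle of its change? C1-C9 reaches half of its change at 51% of the stretch of the path in which the bonds change, and C7-C2 reaches half of its change at 68% of that stretch. For steps of this kind the more reliable ωB97M-V/def2-TZVP puts the reaction energy about 8 kcal/mol lower than B3LYP-D3(BJ)/def2-SVP does, which would make it about -71 kcal/mol for this step.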